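What bonds change in the step `S(=O)(=O)(N)c1ccc(cc1)NC[N:8]1CCNCC1.[Cl:4][CH2:7]C(=O)NC>>O=S(N)(=O)c1ccc(cc1)NC[N+:8]1(CCNCC1)[CH2:7]C(=O)NC.[Cl-:4]`, what does its transition state look like, and how high is its barrier?

The substrate carries a six-membered ring with two nitrogen atoms. One of them, N8, bears a methylene group, and that methylene group is joined to a second nitrogen on a benzene ring. The benzene ring also bears a sulfonamide group. The other nitrogen of the six-membered ring bears hydrogen, and N8 has two ring methylene groups next to it. In the chloroacetamide, C7 is a methylene carbon with Cl4 on one side and the amide carbonyl carbon on the other. A methyl group stands on the amide nitrogen. In the product, N8 bears four carbon groups and a formal positive charge, and Cl4 is chloride. Two bonds change between the drawn sides: N8-C7 forms and C7-Cl4 breaks.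

In kind, the step is an SN2 attack on an alkyl halide by a tertiary amine.

How long are the two changing bonds at the saddle point, and how long are they on the drawn sides? The calculation returns a C7-Cl4 length of 1.79 Å at the reactant end of the path and an N8-C7 distance of 1.50 Å at the end of the path. The saddle point shows N8-C7 measuring 2.02 Å and C7-Cl4 at 2.32 Å in the transition state.

Next comes the bonding in that structure, and here GFN2-xTB supplied charges and Wiberg bond orders. The optimised structure has N8-C7 with a bond order of 0.37 at the saddle point and C7-Cl4 with a bond order of 0.49. Which partner supplies charge to the other? The substrate has given up charge at the saddle point, and the chloroacetamide has taken up charge at the transition state.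

How high is the step?

The neural network potential OrbMol v2 produced both energies and geometries. Throughout, barriers count from the separate molecules, as gas-phase free energy (low modes after Grimme, 298 K, 1 atm), where nothing else is named. The computation gives a barrier of 34.7 kcal/mol for this step. The path was followed from one starting conformer. The potential aims to copy ωB97M-V in def2-TZVPD.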